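Five atoms make up the ring in which the bonds change, and the drawing gives each its label: `FC(F)(F)[C:3]#[N+:8][N-:1]c1ccccc1.FC(F)(F)[N:7]=[CH2:9]>>FC(F)(F)[C:3]1=[N:8][N:1](c2ccccc2)[CH2:9][N:7]1C(F)(F)F`. As drawn, from left to right, this step is a 1,3-dipolar cycloaddition of a nitrile imine to an imine. Partner A is `FC(F)(F)[C:3]#[N+:8][N-:1]c1ccccc1`, which bears N1, C3 and N8, and partner B is `[CH2:9]=[N:7]C(F)(F)F`, which bears N7 and C9.

Reading the structures, two new bonds have to form, C3-N7 and N1-C9, and nothing is drawn as breaking outright. N7-C9 drops to a single bond. C3-N8 is drawn triple in partner A and double in the product. As for the groups on the reacting atoms, C3 carries a trifluoromethyl group and N1 a phenyl ring, while N7 carries a second trifluoromethyl group and C9 is a methylene end. That leaves several things open. How far has each new bond come at the transition state? Which way round do the frontier orbitals lie closer? What does it cost to bend each partner into shape? And how high is the climb?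

Start with the geometry. The optimised transition state has 2.19 Å for C3-N7 and 2.41 Å for N1-C9 at the transition state. In the finished ring the calculation has C3-N7 measuring 1.42 Å at the product end of the path and N1-C9 measuring 1.46 Å.

Turning to bond orders, the charges are IAO charges and the bond orders are of Wiberg's kind, in the IAO basis, at B3LYP-D3(BJ)/def2-SVP. C3-N7 has covered 22% of the way to its product bond order at the transition state, and N1-C9 has covered 17% of the way to its product bond order. On average the two forming bonds stand at 20% of their change in bond order. Among the bonds already present, the same structure has a C3-N8 bond order of 2.02, an N7-C9 bond order of 1.71 and an N8-N1 bond order of 1.47. So where does this point lie between the two ends? The transition state is early, and along the path the bonds change in one stage. The motion across the saddle point has a single imaginary frequency of 204i cm-1, and of the stretching of the two forming bonds in the imaginary mode, C3-N7 makes up 79%.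

Now for the energies, where energies are given in free energy (harmonic, 1 atm) at ωB97M-V/def2-TZVP//B3LYP-D3(BJ)/def2-SVP in the gas phase, unless something else is named, and a barrier is counted from the complex of the two partners. Taking the orbitals of the separate partners, the gap from the HOMO of partner B to the LUMO of partner A at B3LYP-D3(BJ)/def2-SVP, 6.2 eV, is larger than the gap from the HOMO of partner A to the LUMO of partner B at B3LYP-D3(BJ)/def2-SVP, 4.8 eV.

Next comes the price of getting the two molecules into shape. Here the electronic distortion energy of partner B at B3LYP-D3(BJ)/def2-SVP in the gas phase, 2.6 kcal/mol, is smaller than that of partner A, 10.6 kcal/mol. Set against that bending cost, the calculation finds an electronic interaction energy of -14.0 kcal/mol between the two distorted partners at the transition state at B3LYP-D3(BJ)/def2-SVP in the gas phase.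

How high, then, is the climb from the complex? The step has a barrier of 9.9 kcal/mol in free energy (harmonic, 1 atm) above the complex of the two partners at ωB97M-V/def2-TZVP//B3LYP-D3(BJ)/def2-SVP in the gas phase.

And where does the step end, once the ring is closed? It ends at the product with a reaction energy in free energy (harmonic, 1 atm) between the minima at the two ends of the path at ωB97M-V/def2-TZVP//B3LYP-D3(BJ)/def2-SVP in the gas phase that comes to -52.0 kcal/mol.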